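The forecaster could see the structures, the bonds that change, the level and the medium; it could see no number of the calculation, neither an energy nor a length. The reaction as drawn is `CS/[CH:5]=[CH:2]/[C:1](C)=[CH2:8].CC(=O)[C:4]#[CH:3]>>CS[C@@H:5]1[CH:2]=[C:1](C)[CH2:8][CH:3]=[C:4]1C(C)=O`. The step drawn here, read from left to right, is a Diels-Alder reaction with an alkyne as the dienophile. Turning an acyl group about its bond to the alkyne carbon can give more than one saddle point, and only one of them is given here, so its barrier is not shown to be the lowest; in a check of twelve reactions of ester and ketone alkynes (b3lyp-d3bj with def2-svp, three starts each, one group turned) two or three were found, the next about as high as the lowest on ten.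

In the drawing, partner A is `[CH2:8]=[C:1](C)/[CH:2]=[CH:5]/SC`, which bears C1, C2, C5 and C8, and partner B is `[CH:3]#[C:4]C(C)=O`, which bears C3 and C4. C5 carries the thiomethyl group, C1 carries a methyl group, and C8 is the methylene end of the chain. C4 carries the ketone group, while C3 is the terminal alkyne carbon. Two bonds form, C8-C3 and C5-C4, and they close a six-membered ring in the product. In that ring C1-C2 rises to a double bond, C8-C1 and C2-C5 drop to single bonds, and C3-C4 drops to a double bond.

The forecaster judged the diene electron-rich and the alkyne electron-poor. It reasoned that the sulfur lone pair would build up electron density at C5 and that the methyl group would do so to a lesser degree at C8, but it was mistaken about the sulfur, whose lone pair enriches C2 and C8 rather than C5. The carbonyl group was thought to withdraw from the alkyne mainly at C3. The forecaster concluded that the two forming bonds would differ in length at the transition state. It expected C5-C4, between the two carbons that bear the thiomethyl and ketone groups, to be the longer one, and C8-C3 the shorter. The forecaster reasoned that the sulfur and the ketone would lower the barrier relative to the parent reaction. It thought that the shape the diene must adopt would raise the barrier a little, and that an alkyne would be a weaker dienophile than a comparable alkene. The forecaster inferred that both forming bonds would still be long and that the transition state would lie early.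

The geometry comes first. The optimised transition state has C8-C3 measuring 2.03 Å at the transition state. The forecast of 2.12 Å for C8-C3 was 0.09 Å too long, which counts as a hit. The second forming bond appears with C5-C4 measuring 2.82 Å. The forecast of 2.40 Å for C5-C4 was 0.42 Å too short. For comparison, the product has C8-C3 measuring 1.49 Å at the product end of the path and C5-C4 measuring 1.50 Å.

Bond orders are Wiberg bond orders in the IAO basis and charges are IAO charges, at B3LYP-D3(BJ)/def2-SVP. What has happened to the forming bonds at the saddle point? The transition state carries a bond order of 0.44 for C8-C3 at the transition state and a bond order of 0.11 for C5-C4. C8-C3 has covered 42% of the way to its product bond order, and C5-C4 has covered 11% of the way to its product bond order. The two forming bonds have made 26% of their change in bond order on average. The blind forecast that the transition state would be early holds: the transition state is early. The same structure has a synchronicity of 0.40 at the transition state. Along the path the bonds change in one stage, and along the path C5-C4 lags behind C8-C3. Within partner A the transition state has a bond order of 1.29 for C1-C2 at the transition state, a bond order of 1.43 for C8-C1 and a bond order of 1.57 for C2-C5. The alkyne of partner B shows a bond order of 2.41 for C3-C4.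

The frontier orbitals of the two molecules are the next question. Partner A has the HOMO of partner A at -5.5 eV at B3LYP-D3(BJ)/def2-SVP and the LUMO of partner A at -0.7 eV at B3LYP-D3(BJ)/def2-SVP. Partner B has the HOMO of partner B at -7.4 eV at B3LYP-D3(BJ)/def2-SVP and the LUMO of partner B at -1.8 eV at B3LYP-D3(BJ)/def2-SVP. The gap from the HOMO of partner A to the LUMO of partner B at B3LYP-D3(BJ)/def2-SVP, 3.7 eV, is smaller than the gap from the HOMO of partner B to the LUMO of partner A at B3LYP-D3(BJ)/def2-SVP, 6.7 eV.

For the energetics, energies are given in electronic energy at M06-2X/def2-TZVP//B3LYP-D3(BJ)/def2-SVP in the gas phase and a barrier is counted from the separated molecules, unless something else is named. The balance of the whole step is a -65.7 kcal/mol reaction energy in electronic energy between the separate, relaxed molecules of the two sides at M06-2X/def2-TZVP//B3LYP-D3(BJ)/def2-SVP in the gas phase. The climb to the saddle point can be split into distortion and interaction: the 12.3 kcal/mol of electronic energy to distort partner A, the 11.0 kcal/mol of electronic energy to distort partner B and the electronic interaction energy of -17.6 kcal/mol between them add up to the barrier of 5.7 kcal/mol in electronic energy above the separated molecules at B3LYP-D3(BJ)/def2-SVP in the gas phase. The step has a 13.7 kcal/mol barrier in electronic energy above the separated molecules at M06-2X/def2-TZVP//B3LYP-D3(BJ)/def2-SVP in the gas phase. The blind forecast of 17.0 kcal/mol for the barrier in electronic energy above the separated molecules at M06-2X/def2-TZVP//B3LYP-D3(BJ)/def2-SVP in the gas phase was 3.3 kcal/mol too high.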